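Start at the reactant end of the path, with the structures as drawn and nothing else. The two molecules are `CC/[CH:3]=[N+:4](/C)[CH2-:8]` and `C[CH:1]=[CH2:7]`. The step drawn here, read from left to right, is a 1,3-dipolar cycloaddition of an azomethine ylide to an alkene. The ylide has C3, carrying an ethyl group and a hydrogen, doubly bonded to N4; N4 carries a methyl group and a positive formal charge and is joined as well to C8, a methylene carbon with a negative formal charge. The alkene has C1, carrying a methyl group, doubly bonded to C7, a terminal methylene carbon.

What has to change can be read by setting these beside the product, `CC[C@H:3]1[N:4](C)[CH2:8][CH2:7][C@@H:1]1C`. The product holds a ring of five atoms: C3, N4, C8, C7 and C1. The ethyl group stays on C3, and the methyl groups stay on N4 and C1. Two bonds form: C3-C1 closes one side of the ring and C8-C7 closes the other. C3-N4 drops to a single bond, and C1-C7 drops to a single bond.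

So far this is bookkeeping between two drawn ends, and a sceptic grants it and nothing more. It names the bonds and leaves the path open. What has to be known? Where along the stretch in which the bonds change does the transition state lie? What does the structure there look like, and how high does it stand? Do C3-C1 and C8-C7 change together, or one after the other? Answers need measures. For the bonds, bond orders are Wiberg bond orders in the IAO basis. For the heights, what follows is electronic energy at B3LYP-D3(BJ)/def2-SVP in the gas phase wherever nothing else is named, with each barrier counted from the complex of the two partners.

Location comes first. The transition state comes at 33% of the stretch of the path in which the bonds change. The calculation has it endo, with the reacting atoms in a ring of five atoms. The two new bonds are what to inspect in that structure, with the energy beside them: at 33% of the stretch of the path in which the bonds change the electronic energy at B3LYP-D3(BJ)/def2-SVP in the gas phase is 4.0 kcal/mol above the complex of the two partners, with C3-C1 at 2.43 Å (bond order 0.26), C8-C7 at 2.50 Å (0.27). How is that position to be judged, by a measure that looks at the bonds themselves? Judged by how far the bond changes have come, the transition state is early. And how high is it, stated as a barrier? The calculation arrives at a 4.0 kcal/mol barrier in electronic energy above the complex of the two partners at B3LYP-D3(BJ)/def2-SVP in the gas phase. Beside it stands the second computed value, a 5.7 kcal/mol barrier in electronic energy above the complex of the two partners at ωB97M-V/def2-TZVP//B3LYP-D3(BJ)/def2-SVP in the gas phase.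

Now the question of order. A comparison at one structure speaks for that one place on the path. C8-C7 and C3-C1 are about equally far along at the transition state. What of the rest of the stretch? Along the path C8-C7 and C3-C1 change together. Each bond has its own marker: C3-C1 is half changed at 51% of the stretch of the path in which the bonds change, and C8-C7 is half changed at 51% of that stretch. How many stages does the path have? The path runs in one stage.

The remaining place to inspect lies toward the end of the stretch, with the same two bonds and the energy beside them. Next, at 99% of the stretch of the path in which the bonds change the electronic energy at B3LYP-D3(BJ)/def2-SVP in the gas phase is 49.0 kcal/mol below the complex of the two partners, with C3-C1 at 1.68 Å (bond order 0.93), C8-C7 at 1.66 Å (0.95). The point at 99% of that stretch is not the path's end: its energy stands 11.3 kcal/mol above the minimum at the product end of the path. The calculation gives a reaction energy of -60.3 kcal/mol in electronic energy between the minima at the two ends of the path at B3LYP-D3(BJ)/def2-SVP in the gas phase.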